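Partner A is `O=[C:4]=[C:1](Cl)Cl`, which bears C1 and C4, and partner B is `CC[C:5]#[C:3]C(F)(F)F`, which bears C3 and C5. In partner A, C1 carries two chlorine atoms and C4 is doubly bonded to oxygen as well as to C1. In partner B, C3 and C5 are joined by a triple bond; C3 bears a trifluoromethyl group and C5 an ethyl group. The reaction as drawn is `O=[C:4]=[C:1](Cl)Cl.CC[C:5]#[C:3]C(F)(F)F>>CC[C:5]1=[C:3](C(F)(F)F)[C:1](Cl)(Cl)[C:4]1=O`. As drawn, from left to right, this step is a [2+2] cycloaddition of a ketene with an alkyne to a cyclobutenone. The product holds a four-membered ring. C1-C3 forms between the carbon with the two chlorine atoms and the carbon with the trifluoromethyl group, and C4-C5 forms between the carbon that bears oxygen and the carbon with the ethyl group. C1-C4 drops to a single bond, and C5-C3 is drawn as a triple bond on one side and a double bond on the other.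

Do the two new bonds grow at one pace, or has one of them come further by the transition state? Which partner gives up electrons on the way there? How high is that point, and where does the step end?

In what follows, by bond order is meant the Wiberg bond order in the IAO basis, by charge the IAO charge, at B3LYP-D3(BJ)/def2-SVP. The saddle point shows 2.77 Å for C1-C3 and 1.75 Å for C4-C5 at the transition state. The optimised product has C1-C3 measuring 1.51 Å at the product end of the path and C4-C5 measuring 1.50 Å. At the transition state, C4-C5 is further along than C1-C3. In terms of progress, C4-C5 has covered 52% of the way to its product bond order at the transition state, while C1-C3 has covered 14% of the way to its product bond order. The bonds already present between the reacting atoms carry a C1-C4 bond order of 1.39 and a C5-C3 bond order of 2.23. On average the two forming bonds stand at 33% of their change in bond order, and this is an early transition state.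

The direction of electron flow comes from the charges of the two fragments: partner B has given up 0.21 e of charge at the transition state, and partner A has taken up 0.21 e of charge at the transition state. The charge at the carbon bearing oxygen runs from 0.41 e on C4 at the reactant end of the path to 0.31 e on C4 at the transition state.

The height of the saddle point remains. Unless the sentence names something else, read every energy as electronic energy at ωB97M-V/def2-TZVP on geometries from B3LYP-D3(BJ)/def2-SVP in the gas phase and every barrier as measured from the complex of the two partners. The climb comes out as a 26.4 kcal/mol barrier in electronic energy above the complex of the two partners at ωB97M-V/def2-TZVP//B3LYP-D3(BJ)/def2-SVP in the gas phase. The step closes with a reaction energy that comes to -51.1 kcal/mol in electronic energy between the minima at the two ends of the path at ωB97M-V/def2-TZVP//B3LYP-D3(BJ)/def2-SVP in the gas phase.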